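The question: how high is the barrier of the step `c1coc(-c2c[c:9]([O:2][CH2:1][CH:6]=[CH2:10])[cH:4][cH:8][cH:3]2)n1>>C1=C(c2ncco2)[CH:3]=[CH:8][C@@H:4]([CH2:10][CH:6]=[CH2:1])[C:9]1=[O:2]`, and what does that number come to at each of three levels of theory?

C9 is the ring carbon that carries the ether oxygen O2, and O2 carries the allyl chain: C1 is its methylene end, C6 its middle carbon and C10 the terminal carbon of its double bond. C4 is the ring carbon next to C9 that bears a hydrogen, and from it the ring runs on through C8 to C3. The oxazole ring stands on the neighbour of C3, the carbon para to C4. In the product, C4 bears its hydrogen and the allyl chain, now bound through C10, and C9 is a ketone carbon. So C4-C10 forms and O2-C1 breaks. C9-O2 and C1-C6 each rise to a double bond, while C6-C10 and C4-C9 each drop to a single bond. Further round the ring, C8-C3 rises to a double bond and C4-C8 drops to a single bond.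

The step drawn here, read from left to right, is a Claisen-type [3,3]-sigmatropic rearrangement of an allyl vinyl or allyl aryl ether, sulfide or amine.

The saddle point and the minima on both sides were optimised at B3LYP-D3(BJ)/def2-SVP in the gas phase. At the saddle point, C4, C9, O2, C1, C6 and C10 form a six-membered ring with a chair shape. Every other level is a single point on those structures. What barrier does the level of the optimisation give? What do the two single-point levels give for this saddle point? How far does each of them lie from the first number?

Energies are given in electronic energy at B3LYP-D3(BJ)/def2-SVP in the gas phase and a barrier is counted from the reactant at its lowest located minimum, unless something else is named. For the passage from `C=CCOc1cccc(-c2ncco2)c1` over the saddle point, the calculation has a barrier that comes to 34.6 kcal/mol in electronic energy above the reactant at its lowest located minimum at B3LYP-D3(BJ)/def2-SVP in the gas phase. The first single point brings a barrier that comes to 36.2 kcal/mol in electronic energy above the reactant at its lowest located minimum at B3LYP/6-31G(d)//B3LYP-D3(BJ)/def2-SVP in the gas phase. The second yields a barrier that comes to 35.9 kcal/mol in electronic energy above the reactant at its lowest located minimum at PBE0-D3(BJ)/def2-TZVP//B3LYP-D3(BJ)/def2-SVP in the gas phase.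

Now the other end of the path, the ketone `C=CC[C@@H]1C=CC(c2ncco2)=CC1=O`. The level of the optimisation assigns a 10.4 kcal/mol reaction energy in electronic energy between the reactant and the product, each at its lowest located minimum at B3LYP-D3(BJ)/def2-SVP in the gas phase. The first single point brings a 10.2 kcal/mol reaction energy in electronic energy between the reactant and the product, each at its lowest located minimum at B3LYP/6-31G(d)//B3LYP-D3(BJ)/def2-SVP in the gas phase. The second yields a 9.5 kcal/mol reaction energy in electronic energy between the reactant and the product, each at its lowest located minimum at PBE0-D3(BJ)/def2-TZVP//B3LYP-D3(BJ)/def2-SVP in the gas phase.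

Next come the shifts of the barrier, in the same order of levels. From B3LYP-D3(BJ)/def2-SVP to B3LYP/6-31G(d)//B3LYP-D3(BJ)/def2-SVP the barrier, counted from the reactant at its lowest located minimum, rises by 1.6 kcal/mol; both barriers are in electronic energy in the gas phase. For the second single point, from B3LYP-D3(BJ)/def2-SVP to PBE0-D3(BJ)/def2-TZVP//B3LYP-D3(BJ)/def2-SVP the barrier, counted from the reactant at its lowest located minimum, rises by 1.3 kcal/mol; both barriers are in electronic energy in the gas phase.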